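What could the forecaster see, and what not? It saw the drawn structures, the list of bonds that change, the level of theory and the medium. It saw no number from the calculation.

What do the structures say? The reactant is `C[C:8](N)(N=[C:3]=[NH:7])[CH:2](C)[CH3:9]`, and the products are `C[C:8]1(N)N=[C:3]1[NH2:7]` and `C[CH:2]=[CH2:9]`. C8 carries a methyl group, an amino group, the nitrogen of the cumulated group and C2. Between reactant and products, C8-C3 forms and C8-C2 breaks. H9 sits on C9 in the reactant and on N7 in the product: C9-H9 breaks and N7-H9 forms. The new C8-C3 bond closes a ring of three atoms, made of C8, C3 and the nitrogen between them. C2 and C9 belong to the second product, where C2-C9 rises to a double bond; in the first product, C3-N7 drops to a single bond. The six reacting atoms C8, C2, C9, H9, N7 and C3 form a ring at the saddle point.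

How high did the forecaster think the barrier would be? The forecaster reasoned that a cyclic array of six atoms would keep the step feasible. It reasoned that the small unsaturated ring in the product would be costly, and that a strong carbon-carbon bond would be traded for a weak ring bond and a pi bond. The forecaster thought the amino group on C8 might help somewhat as positive character developed there. The barrier was expected to stand above that of an ordinary cleavage of this kind.

Where did the forecaster expect the transition state to lie? The forecaster reasoned that an energy-consuming step should have a transition state like the product, and it expected a late one. The hydrogen was expected to sit closer to its new partner than to its old one. The bond from H9 to carbon should then be considerably stretched, and the bond to nitrogen should be close to its final length.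

What does the geometry of the saddle point look like? The calculation gives lengths of 1.74 Å for C8-C3 and 1.66 Å for N7-H9 and 2.78 Å for C8-C2 and 1.16 Å for C9-H9 at the transition state.

How far has each bond changed there? A word on terms: by bond order is meant the Wiberg bond order in the IAO basis, by charge the IAO charge, at B3LYP-D3(BJ)/def2-SVP on the data set's geometries. For the two bonds at C8, C8-C2 has made 77% of its change in bond order at the transition state, and C8-C3 has made 56% of its change in bond order. For the two bonds to hydrogen, C9-H9 has made 25% of its change in bond order, and N7-H9 has made 20% of its change in bond order. Comparing the breaking bonds, at the transition state, C8-C2 is further along than C9-H9. Comparing the forming bonds, C8-C3 is further along than N7-H9 at the transition state. Over the whole set, the four forming and breaking bonds have made 44% of their change in bond order on average at the transition state.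

Where does the charge sit? The calculation gives a charge of 0.22 e on C8 and a charge of -0.42 e on C9. On the receiving nitrogen it gives a charge of -0.51 e on N7.

What are the energies? On the convention: what follows is electronic energy at B3LYP-D3/TZVP in the gas phase wherever nothing else is named, with each barrier counted from the reactant as the data set optimised it on its own. The RGD1 data set reports no path followed from this saddle point at a DFT level; it assigned the saddle point to this reaction with a trained classifier; the energies, at B3LYP-D3/TZVP, are the set's own, and the bond orders and charges are ours, at B3LYP-D3(BJ)/def2-SVP on the set's geometries. The calculation gives a barrier in electronic energy at B3LYP-D3/TZVP in the gas phase (above the reactant as the data set optimised it on its own) that comes to 95.5 kcal/mol. For the two sides it gives a 43.0 kcal/mol reaction energy in electronic energy at B3LYP-D3/TZVP in the gas phase (between the molecules of the two sides, each as the data set optimised it on its own). For the back reaction it gives a reverse barrier of 52.5 kcal/mol in electronic energy at B3LYP-D3/TZVP in the gas phase (above the separate products, each as the data set optimised it on its own).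

What became of the forecast, item by item? On the barrier: the blind forecast of 55.0 kcal/mol for the barrier in electronic energy at B3LYP-D3/TZVP in the gas phase (above the reactant as the data set optimised it on its own) was 40.5 kcal/mol too low. On the position of the transition state: the blind forecast that the transition state would be late does not hold: the transition state is central. On the forming bond to hydrogen: the blind forecast of 1.28 Å for N7-H9 at the transition state was 0.38 Å too short. On the breaking bond to hydrogen: the forecast of 1.42 Å for C9-H9 was 0.26 Å too long.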